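`C[n:8]1[n:7][cH:2][o:5][c:1]1=O`

Two ring bonds have to go for this step to happen: N8-C1 breaks and C2-O5 breaks. Nothing new forms between atoms that were unbonded. The starting material, `C[n:8]1[n:7][cH:2][o:5][c:1]1=O`, is a five-membered ring in which N8 carries a methyl group and is bonded to N7 on one side and to the carbonyl carbon C1 on the other; N7 is bonded to C2, C2 to O5, and O5 back to C1. Cutting the ring at the two named bonds divides it into two fragments. C1 and O5 leave with the exocyclic oxygen as `O=[C:1]=[O:5]`, and in the drawn structures O5-C1 rises to a double bond. The remaining three ring atoms, N8, N7 and C2, stay linked as the open chain `C[N-:8][N+:7]#[CH:2]`, drawn with a formal negative charge on N8, a formal positive charge on N7 and a triple bond from N7 to C2. At the saddle point the reacting atoms form a ring of five atoms.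

The structures alone leave the energetic questions open. How high is the barrier for splitting the ring in this way? How far does that number move when the same stationary points are evaluated at another level? The second question is the subject of this case. The saddle point and the minima on both sides of it were optimised at one level only, B3LYP-D3(BJ)/def2-SVP, and every other level enters as a single point on those structures. On conventions, what follows is electronic energy at B3LYP-D3(BJ)/def2-SVP in the gas phase wherever nothing else is named, with each barrier counted from the minimum at the reactant end of the path.

At the geometry's own level the calculation gives a barrier of 59.7 kcal/mol in electronic energy above the minimum at the reactant end of the path at B3LYP-D3(BJ)/def2-SVP in the gas phase. The accompanying energy change is a 41.3 kcal/mol reaction energy in electronic energy between the minima at the two ends of the path at B3LYP-D3(BJ)/def2-SVP in the gas phase.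

The closest relative by name comes next. There the calculation gives a barrier of 59.8 kcal/mol in electronic energy above the minimum at the reactant end of the path at B3LYP/def2-SVP//B3LYP-D3(BJ)/def2-SVP in the gas phase, and in electronic energy in the gas phase, the change from B3LYP-D3(BJ)/def2-SVP to B3LYP/def2-SVP//B3LYP-D3(BJ)/def2-SVP moves the barrier, counted from the minimum at the reactant end of the path, by 0.1 kcal/mol, which counts as about the same. For the fragmentation as a whole the calculation then gives a 39.8 kcal/mol reaction energy in electronic energy between the minima at the two ends of the path at B3LYP/def2-SVP//B3LYP-D3(BJ)/def2-SVP in the gas phase.

The two remaining levels differ from the geometry's own in both parts of their names. For one of them the calculation gives a barrier of 66.2 kcal/mol in electronic energy above the minimum at the reactant end of the path at M06-2X/def2-TZVP//B3LYP-D3(BJ)/def2-SVP in the gas phase. Against the starting value, in electronic energy in the gas phase, the change from B3LYP-D3(BJ)/def2-SVP to M06-2X/def2-TZVP//B3LYP-D3(BJ)/def2-SVP raises the barrier, counted from the minimum at the reactant end of the path, by 6.5 kcal/mol. Between the end points of the path it yields a 45.1 kcal/mol reaction energy in electronic energy between the minima at the two ends of the path at M06-2X/def2-TZVP//B3LYP-D3(BJ)/def2-SVP in the gas phase.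

For the other, the result is a barrier of 65.7 kcal/mol in electronic energy above the minimum at the reactant end of the path at ωB97M-V/def2-TZVP//B3LYP-D3(BJ)/def2-SVP in the gas phase, with a 46.2 kcal/mol reaction energy in electronic energy between the minima at the two ends of the path at ωB97M-V/def2-TZVP//B3LYP-D3(BJ)/def2-SVP in the gas phase. What is shown concerns these four levels and this one saddle point, and as to the shift, in electronic energy in the gas phase, the change from B3LYP-D3(BJ)/def2-SVP to ωB97M-V/def2-TZVP//B3LYP-D3(BJ)/def2-SVP raises the barrier, counted from the minimum at the reactant end of the path, by 6.0 kcal/mol.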